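`C[C:10]1=[CH:2][C@@H:5]2[C:6](=O)[O:8][C@H:11]1[C:1](C(F)(F)F)=[C:3]2C>>C[c:10]1[cH:2][cH:5][c:3](C)[c:1](C(F)(F)F)[cH:11]1.O=[C:6]=[O:8]`

`CO[C:1]1=[C:3](C)[C@@H:5]2[CH:2]=[C:10](C)[C@H:11]1[O:8][C:6]2=O>>CO[c:1]1[cH:11][c:10](C)[cH:2][cH:5][c:3]1C.O=[C:6]=[O:8]`

The two reactions shown share their class: either one, taken from left to right as drawn, is a retro-Diels-Alder loss of carbon dioxide from the bicyclic adduct of a 2-pyrone and an alkyne.

One group tells the two structures apart: the trifluoromethyl member has a trifluoromethyl group on C1, and the methoxy member has a methoxy group there. Each left-hand side is a single molecule, a bicyclic adduct in which a bridge of C6 and O8 spans C5 and C11 of a carbon ring, with C6 a carbonyl carbon. Each right-hand side is two molecules: carbon dioxide, made up of C6, O8 and the carbonyl oxygen, and a benzene ring built from C5, C2, C10, C11, C1 and C3. The bond changes read alike in both members. C5-C6 breaks and C11-O8 breaks, and no pair of atoms that stands apart on the left is bonded on the right. O8-C6 rises to a double bond. In the ring, the left-hand side has double bonds at C2-C10 and C3-C1, while C5 and C11 are saturated carbons with one hydrogen each. On the right, all six ring bonds are benzene bonds, and C5-C2, C5-C3, C10-C11 and C11-C1 gain double-bond character. The changed group stands on C1 on both sides. C1 is an end of the ring bonds C3-C1 and C11-C1. On the left, C1 is next to C11, an end of the broken C11-O8, and two bonds from C5, an end of the broken C5-C6. On the right, C1 is a benzene ring carbon between C3 and C11.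

One definition serves both members: right-hand side less left-hand side, taken between the separate, relaxed molecules of the two sides; the four numbers rest on the structures optimised in the gas phase; the four reaction energies are electronic energies, computed at B3LYP-D3(BJ)/def2-SVP; which member has the lower, that is the more negative, reaction energy is said only for differences above 1.0 kcal/mol.

The reaction energies in the gas phase are -43.9 kcal/mol (the trifluoromethyl member) and -47.9 kcal/mol (the methoxy member); the methoxy member's reaction energy is the lower of the two, by 4.0 kcal/mol.

In a conductor-like polarizable continuum model of toluene the reaction energy of the trifluoromethyl member is -42.1 kcal/mol and that of the methoxy member -46.1 kcal/mol; the methoxy member's reaction energy is the lower of the two, by 4.0 kcal/mol.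

Run the methoxy member's reaction forwards and the trifluoromethyl member's backwards, on paper: the energy of that exchange is the methoxy member's reaction energy less the trifluoromethyl member's.

As the medium changes, the trifluoromethyl member's reaction energy shifts by +1.8 kcal/mol, the methoxy member's by +1.8 kcal/mol: the difference stays at -4.0 kcal/mol, the same to the tenth.

In this class, where 326 pairs of 245 reactions are counted, signs aside, the median is 1.6 kcal/mol for a reaction energy's shift and 0.1 kcal/mol for a difference's change, and 0.3 kcal/mol bounds the change in eight pairs out of ten; a lower member can be named in the gas phase in 247 pairs: in the conductor-like model of toluene the same member is lower in 239, the other in none, and the call is too close in 8; this pair is part of that count.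

On a further pair from this class, take the difference in the conductor-like model of toluene to be its value in the gas phase: within 0.3 kcal/mol of that value eight times out of ten; in 239 of the 247 ranked pairs the lower member stays the same; single reaction energies are shifted at least twice as much, 1.6 kcal/mol against 0.1 kcal/mol in the median; the accuracy of the continuum model is not what these counts test.

The rule holds exactly here: the difference is the same to the tenth at both settings; in the gas phase as in the conductor-like model of toluene, the lower reaction energy belongs to the methoxy member.

How often such an estimate holds was counted on some computed cases of the class; for further cases it may hold less often.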